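Let us start at the board with what sits where, and draw the whole step: `C[C:2](=[O:10])[CH:5]=[C:8]=[O:1].COC[C:6]#[CH:3]>>COC[c:6]1[c:8](=[O:1])[cH:5][c:2](C)[o:10][cH:3]1`. On the left-hand partner a methyl group sits on C2, and C2 also carries the carbonyl oxygen O10. C5 links C2 to C8, the ketene carbon, and C8 carries O1. On the alkyne, C6 bears the methoxymethyl group, and C3 is the bare terminus with its hydrogen. Reading across the arrow, two bonds form, O10-C3 and C8-C6. The ring on the right is six-membered, and it carries the methyl group and the methoxymethyl group as side chains. As drawn, from left to right, this step is a [4+2] cycloaddition of an alpha-oxoketene with an alkyne to a 4H-pyran-4-one.

What would we say from these drawings alone? The forecaster judged C8 to be the most electrophilic atom in the system. It judged O10 to be a weak nucleophile and C3 to be a poor target for it. The forecaster reasoned that the alkyne should push its electrons into C8 through C6. On that reasoning C8-C6 should change before O10-C3. The forecaster expected a single stage with no discrete intermediate, because O10-C3 should be set up to close once C8-C6 had formed. It reasoned that the driving force and the electrophilic C8 should place the transition state near the middle of the path. The forecaster also argued that a poor alkyne partner and a modest oxygen nucleophile should govern the height of the barrier.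

Now to the calculation, and we fix our terms at the board: unless something else is named, an energy here is an electronic energy at B3LYP-D3(BJ)/def2-SVP in the gas phase, and a barrier is counted from the complex of the two partners. For the bonds, charges are IAO charges and bond orders are Wiberg bond orders in the IAO basis.

Let us watch O10-C3 and C8-C6: at 25% of the stretch of the path in which the bonds change the electronic energy at B3LYP-D3(BJ)/def2-SVP in the gas phase is 19.1 kcal/mol above the complex of the two partners, with O10-C3 at 2.26 Å (bond order 0.13), C8-C6 at 2.26 Å (0.22). Where on this stretch does the transition state lie? The transition state comes at 31% of the stretch of the path in which the bonds change. The blind forecast that the transition state would be central does not hold: judged by how far the bond changes have come at the transition state, 21% on average (under 40% early, over 60% late), the transition state is early; the per cent of the stretch says where it lies on the way, which is another measure.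

How high is the climb to it? The calculation puts it at a barrier of 26.0 kcal/mol in electronic energy above the complex of the two partners at ωB97M-V/def2-TZVP//B3LYP-D3(BJ)/def2-SVP in the gas phase. Right beside it stands a barrier of 19.5 kcal/mol in electronic energy above the complex of the two partners at B3LYP-D3(BJ)/def2-SVP in the gas phase. The blind forecast of 22.0 kcal/mol for the barrier in electronic energy above the complex of the two partners at B3LYP-D3(BJ)/def2-SVP in the gas phase was 2.5 kcal/mol too high.

We look again at the same two contacts, C8-C6 and O10-C3: at 77% of the stretch of the path in which the bonds change the electronic energy at B3LYP-D3(BJ)/def2-SVP in the gas phase is 13.7 kcal/mol below the complex of the two partners, with O10-C3 at 1.74 Å (bond order 0.80), C8-C6 at 1.64 Å (0.89). The point at 77% of that stretch is not the path's end: its energy stands 47.1 kcal/mol above the minimum at the product end of the path. The calculation finds a reaction energy in electronic energy between the minima at the two ends of the path at B3LYP-D3(BJ)/def2-SVP in the gas phase that comes to -60.8 kcal/mol.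

What of the sequence of C8-C6 and O10-C3? The blind forecast that C8-C6 would change before O10-C3 along the path has the numbers leaning its way: they put C8-C6 ahead, though not by enough on every measure for a firm call. The forecast that the path would run in one stage holds: along the path the bonds change in one stage.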